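Bonds to make and break in `C[Si](C)(C)C[N+:6]([BH3-:8])=[CH2:9]>>C[Si](C)(C)C[N:6]([BH2:8])[CH3:9]`: H8-C9 forms and B8-H8 breaks in one step, with H8 passing from boron to carbon, and C9-N6 drops to a single bond. The reactant is a single molecule with two formal charges on neighbouring atoms: positive on N6, negative on B8. B8 holds three hydrogens, H8 among them, and its one other neighbour is N6. N6 has three neighbours: B8, C9 across the double bond, and a methylene carbon leading on to a silicon with three methyl groups. C9 bears two hydrogens. The trimethylsilylmethyl group is the molecule's one substituent; it sits on N6, next to both B8 and C9, and those two atoms carry only hydrogens besides N6. New in the product is a methyl carbon: C9 now bears three hydrogens, the former H8 among them. B8 is left with two hydrogens, and the formal charges on B8 and N6 are gone.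

For this reaction's class there is a card (a summary in numbers, counted over reactions of one class), made from 37 reactions that we computed ourselves; as drawn, each is a hydride shift from boron to carbon in the Lewis adduct of a borane and an imine; all of them start from the adduct of borane or dimethylborane and an imine of formaldehyde, and have their barrier counted from that adduct, not from the free reactants. Measured from the minimum at the reactant end of the path, every barrier here is an electronic energy at ωB97M-V/def2-TZVP//B3LYP-D3(BJ)/def2-SVP in the gas phase. The card's barriers have a median of 25.5 kcal/mol; eight of ten lie between 22.3 kcal/mol and 27.5 kcal/mol. As an estimate for a member left out, the median of the others has a mean absolute error of 1.9 kcal/mol; for 68% of the members it lies within two kcal/mol. Left out in its turn, this reaction is given 25.4 kcal/mol. This reaction's barrier from the calculation itself is 29.8 kcal/mol. Among the card's barriers this one lies over the upper end of the span that holds eight of ten. At 4.4 kcal/mol too low, the estimate's miss is larger than the card's mean error of 1.9 kcal/mol. At the saddle point, for H8-C9 the card's middle eight tenths run from 1.89 Å to 2.07 Å, the card's estimate is 1.95 Å, the calculated length 2.05 Å; for B8-H8 the card's middle eight tenths run from 1.25 Å to 1.27 Å, the card's estimate is 1.26 Å, the calculated length 1.25 Å.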